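Two bonds have to break in `COC(OC)[C@:3]1(C(F)(F)F)[CH2:1][C:2](=O)[O:4]1>>COC(OC)[C:3](C(F)(F)F)=[CH2:1].O=[C:2]=[O:4]`: C1-C2 and C3-O4. The step drawn here, read from left to right, is a loss of carbon dioxide from a beta-lactone ([2+2] cycloreversion to an alkene). The reactant, `COC(OC)[C@:3]1(C(F)(F)F)[CH2:1][C:2](=O)[O:4]1`, is one molecule built on a four-membered ring of three carbons and one oxygen. In the labelled drawing, that ring runs through C3, C1, C2 and O4 and closes back on C3. C2 is a carbonyl carbon, with a double bond to an oxygen outside the ring and a single bond to O4. C1 is a methylene carbon with two hydrogens. C3 is the drawn stereocentre and has no hydrogen of its own; it bears a trifluoromethyl group and a dimethoxymethyl group. Two molecules stand on the product side. One is the alkene `COC(OC)[C:3](C(F)(F)F)=[CH2:1]`, in which C1 is a methylene end and C3 bears the trifluoromethyl and dimethoxymethyl groups. The other is carbon dioxide, `O=[C:2]=[O:4]`, made up of C2 and its two oxygens, one of them O4. The C1-C3 bond rises to a double bond, and the O4-C2 bond also rises to a double bond. C3 carries no stereo mark in the alkene. Reaction energies are differences between the separate, relaxed molecules of the two sides; the geometries come from B3LYP-D3(BJ)/def2-SVP and stay the same at both levels; electronic energies in the gas phase are used throughout. For this step the calculation gives a reaction energy of -10.1 kcal/mol at M06-2X/def2-TZVP and of -8.1 kcal/mol at ωB97M-V/def2-TZVP; that is a shift of +2.0 kcal/mol. Among the 172 steps counted for this class, the median shift is +1.9 kcal/mol and eight of ten fall between +1.2 kcal/mol and +2.3 kcal/mol; this step, one of those counted, lies inside that span. For a further step of this class, add 1.9 kcal/mol to its reaction energy at M06-2X/def2-TZVP to estimate the one at ωB97M-V/def2-TZVP, usually to within 0.7 kcal/mol, that span's farthest reach from its median; the margin tells how well the one level can stand in for the other in this class, not how accurate either is. On this step: -10.1 kcal/mol plus 1.9 kcal/mol gives -8.2 kcal/mol, where ωB97M-V/def2-TZVP gives -8.1 kcal/mol, 0.1 kcal/mol away, inside the margin.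

How often such an estimate holds was counted on some computed cases of the class; for further cases it may hold less often.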